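The drawing to read is `CO[c:1]1[cH:5][cH:2]c(=O)o[cH:4]1.CO[C:7]#[C:8]C>>CO[C:1]1=[CH:5][C@@H:2]2C(=O)O[C@H:4]1[C:7](OC)=[C:8]2C`. In the ring, C1 carries a methoxy group, C2 sits beside the carbonyl carbon, and C4 is bonded to the ring oxygen. On the alkyne, C7 carries a methoxy group and C8 a methyl group. The new bonds are C2-C8 and C4-C7, while C2-C5 and C1-C4 drop to single bonds, C7-C8 drops from a triple to a double bond and C5-C1 rises to a double bond.

The step drawn here, read from left to right, is a Diels-Alder reaction of a 2-pyrone with an alkyne.

The forecaster reasoned that the ring oxygen and the carbonyl make the four-carbon diene poor in electrons. It reasoned that the methoxy group on C1 offsets part of that. The forecaster thought the methoxy group on C7 makes the alkyne rich in electrons. It argued that alkynes are poorer partners than alkenes and that the pyrone must give up some stabilization. The forecaster expected a barrier lower than for an unsubstituted pyrone with an alkyl alkyne, but it judged that gain to be no dramatic one. For the overall energy, two sigma bonds replacing two pi bonds should release a good deal. The lost delocalization of the pyrone and the cost of the bridged lactone should eat into that. The forecaster expected a moderately downhill step.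

Now the height of the climb. Energies are given in electronic energy at ωB97M-V/def2-TZVP//B3LYP-D3(BJ)/def2-SVP in the gas phase, unless something else is named, and a barrier is counted from the separated molecules. For this saddle point the calculation has a barrier in electronic energy above the separated molecules at ωB97M-V/def2-TZVP//B3LYP-D3(BJ)/def2-SVP in the gas phase that comes to 22.9 kcal/mol. The blind forecast of 27.0 kcal/mol for the barrier in electronic energy above the separated molecules at ωB97M-V/def2-TZVP//B3LYP-D3(BJ)/def2-SVP in the gas phase lies 4.1 kcal/mol over the calculated value.

The two partners also form a complex at the reactant end of the path, and that minimum is a second starting point. From there the climb comes out as a barrier in electronic energy above the complex of the two partners at ωB97M-V/def2-TZVP//B3LYP-D3(BJ)/def2-SVP in the gas phase that comes to 29.9 kcal/mol.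

Now the same two zeros at the level of the geometry. Counted from the complex of the two partners the barrier in electronic energy at B3LYP-D3(BJ)/def2-SVP in the gas phase is 9.4 kcal/mol higher than counted from the separated molecules. Keep basis-set superposition in mind: with a double-zeta basis, partners that sit close use each other's basis functions, so the complex and the saddle point both come out a few kcal/mol too low relative to the separated molecules.

Next come the same geometries at other levels. The barrier in electronic energy above the separated molecules in the gas phase, always with the saddle point and the minima on both sides as optimised at B3LYP-D3(BJ)/def2-SVP, comes to 14.2 kcal/mol at B3LYP-D3(BJ)/def2-SVP, 18.5 kcal/mol at B3LYP-D3(BJ)/def2-TZVP, 20.0 kcal/mol at M06-2X/6-311+G(d,p), 21.4 kcal/mol at ωB97X-D/6-311+G(d,p) and 22.9 kcal/mol at ωB97M-V/def2-TZVP. Staying with the same functional, set against B3LYP-D3(BJ)/def2-SVP, B3LYP-D3(BJ)/def2-TZVP//B3LYP-D3(BJ)/def2-SVP raises the barrier, counted from the separated molecules, by 4.3 kcal/mol, both in electronic energy in the gas phase. With a different functional and basis set, set against B3LYP-D3(BJ)/def2-SVP, M06-2X/6-311+G(d,p)//B3LYP-D3(BJ)/def2-SVP raises the barrier, counted from the separated molecules, by 5.8 kcal/mol, both in electronic energy in the gas phase. In the same comparison, set against B3LYP-D3(BJ)/def2-SVP, ωB97X-D/6-311+G(d,p)//B3LYP-D3(BJ)/def2-SVP raises the barrier, counted from the separated molecules, by 7.2 kcal/mol, both in electronic energy in the gas phase.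

That leaves where the step leads. The path ends with a -33.4 kcal/mol reaction energy in electronic energy between the minima at the two ends of the path at B3LYP-D3(BJ)/def2-SVP in the gas phase. It also shows a -39.0 kcal/mol reaction energy in electronic energy between the minima at the two ends of the path at ωB97M-V/def2-TZVP//B3LYP-D3(BJ)/def2-SVP in the gas phase. The overall balance is a -50.6 kcal/mol reaction energy in electronic energy between the separate, relaxed molecules of the two sides at ωB97M-V/def2-TZVP//B3LYP-D3(BJ)/def2-SVP in the gas phase. The blind forecast of -22.0 kcal/mol for the reaction energy in electronic energy between the separate, relaxed molecules of the two sides at ωB97M-V/def2-TZVP//B3LYP-D3(BJ)/def2-SVP in the gas phase lies 28.6 kcal/mol over the calculated value.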